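`C[N+:6](C)([O-:4])[CH2:9]/[CH:8]=[CH:1]/c1cccc(F)c1>>C[N:6](C)[O:4][C@@H:1](c1cccc(F)c1)[CH:8]=[CH2:9]`

`CCC(=O)/[CH:1]=[CH:8]/[CH2:9][N+:6](C)(C)[O-:4]>>CCC(=O)[C@H:1]([CH:8]=[CH2:9])[O:4][N:6](C)C`

As drawn, from left to right, either reaction is a [2,3]-Meisenheimer rearrangement of an allylic amine oxide.

The single change between the two structures is the group on C1: the 3-fluorophenyl member carries a benzene ring with a fluorine at the position meta to C1, and the propanoyl member carries a ketone carbonyl group with an ethyl chain on its carbonyl carbon. Each reactant is otherwise built alike. N6 bears a formal positive charge, two methyl groups, the negatively charged O4 and the allylic carbon C9; C9 is joined to C8, and C8 is double-bonded to C1. In both reactions the C1-O4 bond forms and the C9-N6 bond breaks. In the same step C8-C9 rises to a double bond and C1-C8 drops to a single bond. The varied group therefore sits directly on an atom that gains a bond, and none of its own bonds forms or breaks. Its ring carbon or carbonyl carbon is bonded to C1, while the fluorine, the carbonyl oxygen and the ethyl chain lie further off. Each product is a neutral hydroxylamine derivative in which O4 links the dimethylamino nitrogen N6 to C1, and C1 bears a hydrogen, the varied group and a terminal vinyl group.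

Both levels use one set of geometries, optimised at B3LYP-D3(BJ)/def2-SVP; all barriers here are electronic energies in the gas phase; either member's barrier starts from the reactant at its lowest located minimum; no lower barrier is named where the two lie within 1.0 kcal/mol. The barriers at B3LYP/def2-SVP are 10.1 kcal/mol for the 3-fluorophenyl member and 8.9 kcal/mol for the propanoyl member; the propanoyl member's is the lower by 1.2 kcal/mol. The 3-fluorophenyl member comes to a barrier of 9.2 kcal/mol at B3LYP-D3(BJ)/def2-SVP, the propanoyl member to one of 7.9 kcal/mol: the two lie 1.3 kcal/mol apart, and the propanoyl member has the lower barrier. The barriers move by -0.9 kcal/mol for the 3-fluorophenyl member and by -1.0 kcal/mol for the propanoyl member between B3LYP/def2-SVP and B3LYP-D3(BJ)/def2-SVP; with its sign, as the propanoyl member's barrier less the 3-fluorophenyl member's, the gap reads -1.2 kcal/mol and then -1.3 kcal/mol: a move of 0.1 kcal/mol. Among 40 counted pairs that 31 reactions of the class form, a barrier's move has a median size of 0.9 kcal/mol, a gap's move one of 0.3 kcal/mol, and eight of ten gaps move by no more than 0.5 kcal/mol; of the 22 pairs whose gap is called at B3LYP/def2-SVP, the order at B3LYP-D3(BJ)/def2-SVP is the same in 17, the reverse in none and too close to call in 5; this pair is one of those counted. For a further pair of this class, the gap at B3LYP-D3(BJ)/def2-SVP is estimated as the gap at B3LYP/def2-SVP, plus or minus 0.5 kcal/mol in eight cases of ten; the barriers themselves move at least twice as far: 0.9 kcal/mol in the median against 0.3 kcal/mol; how true either level is lies outside these numbers. With 0.1 kcal/mol, the move of this pair's gap lies within the allowance of 0.5 kcal/mol; the order of the two holds, with the propanoyl member the lower at B3LYP/def2-SVP as at B3LYP-D3(BJ)/def2-SVP.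

How often such an estimate holds was counted on some computed cases of the class; for further cases it may hold less often.

The barriers are better taken from ωB97M-V/def2-TZVP, which on the same geometries gives 20.4 kcal/mol for the 3-fluorophenyl member and 19.6 kcal/mol for the propanoyl member.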